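Read as drawn, `C[C:2](C)=[CH:4][C:5](=O)[C:6](N)=O` has two methyl groups on C2, which is double-bonded to C4. C4 carries a hydrogen and is joined to the ketone carbon C5, and C5 bears the amide carbon C6. In `C[C:4]([C:5](=O)[C:6](N)=O)=[C:2](C)C` the labels stand on the corresponding atoms, and C4 carries a methyl group in place of that hydrogen. The hydrogen member runs as `C[C:2](C)=[CH:4][C:5](=O)[C:6](N)=O>>C[C:2](C)([C:6](N)=O)[CH:4]=[C:5]=O`, and the methyl member runs as `C[C:4]([C:5](=O)[C:6](N)=O)=[C:2](C)C>>C[C:4](=[C:5]=O)[C:2](C)(C)[C:6](N)=O`. In both, C6-C2 forms and the bond between C5 and C6 breaks, while C5-C4 rises to a double bond and the bond between C2 and C4 drops to a single bond. C5 ends as the central carbon of a ketene, and the reacting atoms form a ring of four atoms at the transition state.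

The varied group therefore sits on C4, an atom next to both C2, which takes up the amide carbon, and C5, which gives it away. The forecaster reasoned that a methyl group on C4 would twist the alkene against the ketone carbonyl and weaken their conjugation. It reasoned that this reactant would start out somewhat destabilized and that the transition state would relieve part of this. It thought that the methyl group would also stabilize the ketene as it forms. The forecaster expected some added cost from that group in the bridging transition state. The forecaster concluded that the relief and the ketene stabilization should outweigh that cost. The methyl member should then have the lower barrier, and the forecaster guessed the width of that gap.

Energies are given in electronic energy at ωB97M-V/def2-TZVP//B3LYP-D3(BJ)/def2-SVP in the gas phase, unless something else is named, and a barrier is counted from the minimum at the reactant end of the path. On the direction of the effect, the blind forecast that the methyl member would have the lower barrier holds: the barrier in electronic energy above the minimum at the reactant end of the path at ωB97M-V/def2-TZVP//B3LYP-D3(BJ)/def2-SVP in the gas phase for the methyl member, 77.3 kcal/mol, is lower than that for the hydrogen member, 78.6 kcal/mol. The blind forecast of 2.0 kcal/mol for the gap by which the methyl member would lie below the other, both barriers taken in electronic energy above the minimum at the reactant end of the path at ωB97M-V/def2-TZVP//B3LYP-D3(BJ)/def2-SVP in the gas phase, came out 0.7 kcal/mol too large, which counts as a hit. In the calculation, the barrier in electronic energy above the minimum at the reactant end of the path at ωB97M-V/def2-TZVP//B3LYP-D3(BJ)/def2-SVP in the gas phase of the methyl member lies 1.3 kcal/mol below that of the hydrogen member.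

What, then, do the two transition states look like? The charges are IAO charges and the bond orders are of Wiberg's kind, in the IAO basis, at B3LYP-D3(BJ)/def2-SVP. The group stands on C4, and C2 is one neighbour of that atom. The bond to ask about next is the new one at C2. For this bond, the share of its change in bond order that C6-C2 has made at the transition state of the hydrogen member, 31%, and that at the transition state of the methyl member, 32%, are about the same. The other neighbour of C4 is C5, and there the bond to C6 is the one that breaks. For that bond, the share of its change in bond order that C6-C5 has made at the transition state of the hydrogen member, 56%, and the share of its change in bond order that C5-C6 has made at the transition state of the methyl member, 53%, are about the same. As for the position along the path, the transition state is central in both members.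

The reacting carbons can be taken one at a time. At the migrating carbon, the charge on C6 at the transition state of the hydrogen member, 0.29 e, and that at the transition state of the methyl member, 0.30 e, are about the same. At the receiving carbon, the charge on C2 at the transition state of the hydrogen member, 0.19 e, and that at the transition state of the methyl member, 0.17 e, are about the same. The carbon that becomes part of the ketene shows C5 with a charge of 0.33 e at the transition state of the hydrogen member, and in the other member it shows C5 with a charge of 0.31 e at the transition state of the methyl member.

Turning to where the step ends, the reaction energy in electronic energy between the minima at the two ends of the path at ωB97M-V/def2-TZVP//B3LYP-D3(BJ)/def2-SVP in the gas phase for the methyl member, 4.2 kcal/mol, is higher than that for the hydrogen member, 1.4 kcal/mol.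

The level used for the geometries can be read beside these results. The hydrogen member has a 75.3 kcal/mol barrier in electronic energy above the minimum at the reactant end of the path at B3LYP-D3(BJ)/def2-SVP in the gas phase for the hydrogen member. The methyl member has a 73.2 kcal/mol barrier in electronic energy above the minimum at the reactant end of the path at B3LYP-D3(BJ)/def2-SVP in the gas phase for the methyl member.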